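`COC(=O)[C:8]1=[C:5](C)[CH2:4][S@:6](=O)[O:1][CH2:7]1>>COC(=O)[C:8]([C:5](C)=[CH2:4])=[CH2:7].O=[S:6]=[O:1]`

`COc1ccccc1[C:8]1=[C:5](C)[CH2:4][S@@:6](=O)[O:1][CH2:7]1>>COc1ccccc1[C:8]([C:5](C)=[CH2:4])=[CH2:7].O=[S:6]=[O:1]`

Taken from left to right as drawn, each of the two reactions is a retro-hetero-Diels-Alder loss of sulfur dioxide from a sultine to a diene.

Same in both reactions: the left-hand side is one molecule, a sultine whose six-membered ring runs O1, S6, C4, C5, C8, C7 and back to O1, with a double bond between C5 and C8, a methyl group on C5 and a second oxygen on S6 outside the ring. The right-hand side is two molecules, a diene and sulfur dioxide. Gone on the right: C4-S6 breaks and C7-O1 breaks, which leaves S6 with its two oxygens apart from the carbon chain C4, C5, C8, C7. New on the right: C4-C5 rises to a double bond, C8-C7 rises to a double bond, and O1-S6 rises to a double bond. C5-C8 drops to a single bond, and C4 and C7 are now the methylene ends of the diene.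

The one group that changes sits on C8. The methoxycarbonyl member has its ester group there, attached through the carbonyl carbon; the 2-methoxyphenyl member has a benzene ring there, attached through the carbon next to the one bearing the methoxy group. On both sides the group stays on C8, an atom whose bonds change: a ring atom on the left, an inner diene carbon on the right. C7, in C7-O1, is its direct neighbour; C4, in C4-S6, lies two bonds off through C5.

A reaction energy is, for both members, the difference between the separate, relaxed molecules of the two sides, left-hand side subtracted from right-hand side; at neither level is a structure relaxed again: reactants and products stand as optimised at B3LYP-D3(BJ)/def2-SVP; two reaction energies within 1.0 kcal/mol of each other are too close to call; otherwise the more negative one is named as the lower; what is compared throughout is the electronic reaction energy in the gas phase.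

The methoxycarbonyl member has a reaction energy of 12.5 kcal/mol at M06-2X/def2-TZVP, the 2-methoxyphenyl member one of 13.9 kcal/mol; the difference comes to 1.4 kcal/mol, and the lower value belongs to the methoxycarbonyl member.

The reaction energies at ωB97M-V/def2-TZVP are 10.6 kcal/mol (the methoxycarbonyl member) and 11.7 kcal/mol (the 2-methoxyphenyl member); the methoxycarbonyl member's reaction energy is the lower of the two, by 1.1 kcal/mol.

The 2-methoxyphenyl member's reaction energy less the methoxycarbonyl member's equals the energy of an exchange on paper, in which the 2-methoxyphenyl member's reaction runs forwards and the methoxycarbonyl member's backwards.

As the level changes, the methoxycarbonyl member's reaction energy shifts by -1.9 kcal/mol, the 2-methoxyphenyl member's by -2.2 kcal/mol; that takes the difference from +1.4 kcal/mol to +1.1 kcal/mol: a change of 0.3 kcal/mol.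

The count for this class covers 306 pairs built from 266 reactions: one reaction energy shifts by 1.9 kcal/mol and a pair's difference by 0.2 kcal/mol (median sizes); in eight pairs out of ten the difference changes by 0.7 kcal/mol at most; a lower member can be named at M06-2X/def2-TZVP in 133 pairs: at ωB97M-V/def2-TZVP the same member is lower in 118, the other in none, and the call is too close in 15; the pairs counted for the class include this pair.

Given a further pair from this class, the difference at M06-2X/def2-TZVP serves as the estimate at ωB97M-V/def2-TZVP, to within 0.7 kcal/mol eight times out of ten; the lower member stays the lower in 118 of 133 pairs that can be ranked; one reaction energy alone shifts by 1.9 kcal/mol in the median, at least double the 0.2 kcal/mol of a difference; the counts compare one setting with the other and give no verdict on either level.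

Held against that rule, this pair's difference changes by 0.3 kcal/mol, within the rule's 0.7 kcal/mol; and the methoxycarbonyl member keeps the lower reaction energy from M06-2X/def2-TZVP to ωB97M-V/def2-TZVP.

How often such an estimate holds was counted on some computed cases of the class; for further cases it may hold less often.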